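`C/[C:3]([CH3:6])=[C:1](\C(F)F)[CH:9]=[O:5]`

C1 carries a difluoromethyl group and the aldehyde carbon C9, whose oxygen is O5. Its double-bond partner C3 carries two methyl groups, and one of them, C6, supplies the migrating hydrogen H6. The reaction as drawn is `C/[C:3]([CH3:6])=[C:1](\C(F)F)[CH:9]=[O:5]>>C[C:3](=[CH2:6])/[C:1](C(F)F)=[CH:9]\[OH:5]`. As drawn, from left to right, this step is a [1,5] sigmatropic shift of hydrogen from a methyl group, cis to the carbonyl group, to the oxygen of an enone or enal, giving a dienol. Reading the two sides atom by atom, H6-C6 breaks and H6-O5 forms. C6-C3 rises to a double bond, and C1-C9 rises to a double bond as well. C3-C1 drops to a single bond, and C9-O5 drops to a single bond. On the product side, C6 has become a methylene end on C3, and C9 now bears a hydroxyl group through O5. The second methyl group and the difluoromethyl group appear on both sides with their bonds as drawn.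

Two structures joined by one saddle point raise plain questions. How high is that saddle point above the reactant? Does one number describe it, or does the answer depend on the kind of energy chosen? And how far apart in energy do the two ends of the path lie?

For these questions, what follows is electronic energy at ωB97M-V/def2-TZVP on geometries from B3LYP-D3(BJ)/def2-SVP in the gas phase, with each barrier counted from the reactant at its lowest located minimum, wherever nothing else is named. The calculation gives this hydrogen shift a barrier that comes to 29.4 kcal/mol in electronic energy above the reactant at its lowest located minimum at ωB97M-V/def2-TZVP//B3LYP-D3(BJ)/def2-SVP in the gas phase. Several correct numbers belong to this one saddle point, and the bare electronic energy is the kind from which the series starts. Zero-point energy is the vibrational energy that a molecule keeps even in its lowest quantum state. Once it is included, the step has a barrier that comes to 26.7 kcal/mol in electronic energy with zero-point energy above the reactant at its lowest located minimum at ωB97M-V/def2-TZVP//B3LYP-D3(BJ)/def2-SVP in the gas phase. The next kind in the series is enthalpy, and here the same saddle point stands at a barrier that comes to 25.9 kcal/mol in enthalpy above the reactant at its lowest located minimum at ωB97M-V/def2-TZVP//B3LYP-D3(BJ)/def2-SVP in the gas phase. Passing on to free energy, the calculation yields a barrier that comes to 27.7 kcal/mol in free energy (harmonic, 1 atm) above the reactant at its lowest located minimum at ωB97M-V/def2-TZVP//B3LYP-D3(BJ)/def2-SVP in the gas phase. The treatment of the low modes is the next thing to vary, and the step then shows a barrier that comes to 27.5 kcal/mol in free energy (low modes after Grimme, 1 atm) above the reactant at its lowest located minimum at ωB97M-V/def2-TZVP//B3LYP-D3(BJ)/def2-SVP in the gas phase. The standard state is the remaining choice. With the harmonic treatment the step has a barrier that comes to 27.7 kcal/mol in free energy (harmonic, 1 M) above the reactant at its lowest located minimum at ωB97M-V/def2-TZVP//B3LYP-D3(BJ)/def2-SVP in the gas phase. With the low modes treated as before, the step has a barrier that comes to 27.5 kcal/mol in free energy (low modes after Grimme, 1 M) above the reactant at its lowest located minimum at ωB97M-V/def2-TZVP//B3LYP-D3(BJ)/def2-SVP in the gas phase.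

What remains is where the step leads, from the reactant to the dienol. The path ends with a 6.1 kcal/mol reaction energy in electronic energy between the minima at the two ends of the path at ωB97M-V/def2-TZVP//B3LYP-D3(BJ)/def2-SVP in the gas phase. The same path carries a 7.1 kcal/mol reaction energy in electronic energy between the minima at the two ends of the path at B3LYP-D3(BJ)/def2-SVP in the gas phase.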